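On the left of `O=[N+]([O-])c1cccc(/[N:5]=[CH:6]/[CH:8]=[N+:7]=[N-:9])c1>>O=[N+]([O-])c1cccc(-[n:5]2[n:9][n:7][cH:8][cH:6]2)c1`, N5 carries a benzene ring with a nitro group, and a double bond joins N5 to C6. C6 and C8 each bear one hydrogen and are joined by a single bond as drawn. C8 also carries the diazo unit, with a formal positive charge on N7 in the middle and a formal negative charge on N9 at the end. On the right, N5-N9 is the new bond and N5 keeps the benzene ring. The product is drawn with a five-membered ring of three nitrogens and two carbons.

As drawn, from left to right, this step is a ring closure of an alpha-diazoimine to a 1,2,3-triazole.

How high is the barrier of this step? How far does its number move with the kind of energy, and how far with the level of theory? Where does the step end?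

Unless something else is named, an energy here is an electronic energy at ωB97M-V/def2-TZVP on geometries from B3LYP-D3(BJ)/def2-SVP in the gas phase, and a barrier is counted from the minimum at the reactant end of the path. The calculation finds a barrier in electronic energy above the minimum at the reactant end of the path at ωB97M-V/def2-TZVP//B3LYP-D3(BJ)/def2-SVP in the gas phase that comes to 10.0 kcal/mol.

What does zero-point energy do to that number? With it, the step has a barrier in electronic energy with zero-point energy above the minimum at the reactant end of the path at ωB97M-V/def2-TZVP//B3LYP-D3(BJ)/def2-SVP in the gas phase that comes to 10.0 kcal/mol. Going from electronic energy to electronic energy with zero-point energy at B3LYP-D3(BJ)/def2-SVP in the gas phase moves the barrier, counted from the minimum at the reactant end of the path, by 0.0 kcal/mol, which counts as about the same.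

And enthalpy? The saddle point now stands at a barrier in enthalpy above the minimum at the reactant end of the path at ωB97M-V/def2-TZVP//B3LYP-D3(BJ)/def2-SVP in the gas phase that comes to 9.3 kcal/mol. Going from electronic energy to enthalpy at B3LYP-D3(BJ)/def2-SVP in the gas phase moves the barrier, counted from the minimum at the reactant end of the path, by 0.7 kcal/mol, which counts as about the same.

Free energy enters next, and the harmonic treatment yields a barrier in free energy (harmonic, 1 atm) above the minimum at the reactant end of the path at ωB97M-V/def2-TZVP//B3LYP-D3(BJ)/def2-SVP in the gas phase that comes to 10.6 kcal/mol. What of the low modes? Treated after Grimme, they go with a barrier in free energy (low modes after Grimme, 1 atm) above the minimum at the reactant end of the path at ωB97M-V/def2-TZVP//B3LYP-D3(BJ)/def2-SVP in the gas phase that comes to 10.6 kcal/mol.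

One choice remains within free energy. The standard state of a free energy for a dissolved species is the fixed concentration to which that species is referred. Referred to that state, the harmonic treatment yields a barrier in free energy (harmonic, 1 M) above the minimum at the reactant end of the path at ωB97M-V/def2-TZVP//B3LYP-D3(BJ)/def2-SVP in the gas phase that comes to 10.6 kcal/mol. The treatment after Grimme goes with a barrier in free energy (low modes after Grimme, 1 M) above the minimum at the reactant end of the path at ωB97M-V/def2-TZVP//B3LYP-D3(BJ)/def2-SVP in the gas phase that comes to 10.6 kcal/mol.

What happens when the same geometries are taken to other levels? With the saddle point and the minima on both sides kept as optimised at B3LYP-D3(BJ)/def2-SVP, the barrier in electronic energy above the minimum at the reactant end of the path in the gas phase comes to 7.8 kcal/mol at B3LYP-D3(BJ)/def2-SVP, 8.4 kcal/mol at B3LYP/6-31G(d), 8.0 kcal/mol at PBE0-D3(BJ)/def2-SVP and 10.0 kcal/mol at ωB97M-V/def2-TZVP. How large is each shift against the level of the geometries? In electronic energy in the gas phase, the change from B3LYP-D3(BJ)/def2-SVP to B3LYP/6-31G(d)//B3LYP-D3(BJ)/def2-SVP moves the barrier, counted from the minimum at the reactant end of the path, by 0.6 kcal/mol, which counts as about the same. Likewise, in electronic energy in the gas phase, the change from B3LYP-D3(BJ)/def2-SVP to PBE0-D3(BJ)/def2-SVP//B3LYP-D3(BJ)/def2-SVP moves the barrier, counted from the minimum at the reactant end of the path, by 0.2 kcal/mol, which counts as about the same.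

Where does the step lead?

The step shows a -16.4 kcal/mol reaction energy in electronic energy between the minima at the two ends of the path at B3LYP-D3(BJ)/def2-SVP in the gas phase.

The path closes with a -21.0 kcal/mol reaction energy in electronic energy between the minima at the two ends of the path at ωB97M-V/def2-TZVP//B3LYP-D3(BJ)/def2-SVP in the gas phase.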